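Question: how does `C=C(O)/N=C(/C)O` close to `CC1(O)CC(O)=N1`, where on the path does the transition state lie, and how high is the barrier?

Start with the groups as drawn in `C/[C:1](O)=[N:5]/[C:8](O)=[CH2:7]>>C[C:1]1(O)[N:5]=[C:8](O)[CH2:7]1`. C1 carries a methyl group and a hydroxyl group and is double-bonded to N5. N5 is singly bonded to C8, which carries the second hydroxyl group and is double-bonded to the methylene carbon C7. The chain therefore runs from C1 through N5 and C8 to C7. In the product C1 and C7 are joined, so a ring closes. C1-C7 forms. C1-N5 drops to a single bond, C8-N5 rises to a double bond, and C8-C7 drops to a single bond. The reacting atoms form a ring of four atoms at the transition state.

What would one expect from these structures alone? The forecaster reasoned that the two ends of the chain would bond while the double bonds shift. It reasoned that only one bond forms and none breaks outright, so the path should run in a single stage without an intermediate. The forecaster judged the closure to be a costly one in energy, since a conjugated chain would be given up for a small ring with a saturated carbon. The forecaster inferred that the transition state should therefore be late, with the ring almost made. The forecaster thought that the two hydroxyl groups would stabilise the open chain, and it thought that the methyl group would add to the cost at the carbon that becomes quaternary. Both effects were expected to push the barrier up.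

Now the path itself, from the reactant end to the product end. Two conventions come in here: barriers are counted from the minimum at the reactant end of the path; unless something else is named they are given in electronic energy, in the gas phase, at B3LYP-D3(BJ)/def2-SVP, and the bond orders are of Wiberg's kind, in the IAO basis.

The thing to watch in the molecule is the distance between the two ends of the chain. In the calculation, at 2% of the stretch of the path in which the bonds change the electronic energy at B3LYP-D3(BJ)/def2-SVP in the gas phase is 35.9 kcal/mol above the minimum at the reactant end of the path, with C1-C7 at 2.49 Å (bond order 0.10).

Where is the top of the path? The computed profile has a barrier in electronic energy above the minimum at the reactant end of the path at B3LYP-D3(BJ)/def2-SVP in the gas phase that comes to 46.2 kcal/mol. On the same geometries the second method yields a barrier in electronic energy above the minimum at the reactant end of the path at ωB97M-V/def2-TZVP//B3LYP-D3(BJ)/def2-SVP in the gas phase that comes to 45.4 kcal/mol. As to the height, the blind forecast of 42.0 kcal/mol for the barrier in electronic energy above the minimum at the reactant end of the path at B3LYP-D3(BJ)/def2-SVP in the gas phase was 4.2 kcal/mol too low.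

The location of the top comes next: the transition state lies at 39% of the stretch of the path in which the bonds change. The blind forecast that the transition state would be late does not hold: judged by how far the bond changes have come, the transition state is central.

What remains to look at is the new bond at the product end of the stretch. There, at 99% of the stretch of the path in which the bonds change the electronic energy at B3LYP-D3(BJ)/def2-SVP in the gas phase is 23.3 kcal/mol above the minimum at the reactant end of the path, with C1-C7 at 1.73 Å (bond order 0.88).

On the number of stages along the way, the blind forecast that the path would run in one stage holds: the path has a single stage.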